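The question is this: for `C[Si](C)(C)[C:2]([CH:9]=[CH2:7])=[CH2:1].FC(F)[CH:3]=[O:4]>>C[Si](C)(C)[C:2]1=[CH:9][CH2:7][O:4][C@@H:3](C(F)F)[CH2:1]1`, how high is the barrier, how long are the two forming bonds at the transition state, and how far along the path does that transition state stand?

The forecaster could see the structures, the bonds that change, the level and the medium; it could see no number of the calculation. The step drawn here, read from left to right, is a hetero-Diels-Alder reaction of a diene with a heterodienophile. Partner A is `[CH2:7]=[CH:9][C:2](=[CH2:1])[Si](C)(C)C`, which bears C1, C2, C7 and C9, and partner B is `[O:4]=[CH:3]C(F)F`, which bears C3 and O4. In partner A the double bonds are C1-C2 and C9-C7, and the trimethylsilyl group stands on C2. In partner B the carbonyl group is C3-O4, and C3 carries the difluoromethyl group. C1-C3 forms and C7-O4 forms, and the ring of the product holds six atoms: C1, C2, C9, C7, O4 and C3. C2-C9 rises to a double bond. C1-C2 drops to a single bond, C9-C7 drops to a single bond and C3-O4 drops to a single bond.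

The forecaster reasoned that the difluoromethyl group would draw electron density from C3 and make it the most electrophilic site. It thought the silyl group would enrich the diene only mildly, and it inferred that the polarization would run from partner A to partner B. The forecaster argued that positive character would spread over C2, C9 and C7 and that negative charge would gather on O4. The forecaster expected C1-C3 to be distinctly shorter than C7-O4 at the transition state. It reasoned that the pull on C3 should lower the barrier and that the silyl group should help to keep it in check. It reasoned that a reaction of this type would not be fast. The forecaster pictured both forming bonds as partly made and the diene as partly reorganized, and it concluded that the transition state would be central.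

Now to the calculation, where energies need one convention: unless the sentence names something else, read every energy as enthalpy at ωB97M-V/def2-TZVP on geometries from B3LYP-D3(BJ)/def2-SVP in the gas phase and every barrier as measured from the separated molecules. This step's numbers are for its exo transition state, which lies above the endo one. The saddle point of this step has a single imaginary frequency of 479i cm-1. Along the path the bonds change in one stage. For the height of that saddle point, the calculation gives a barrier of 19.4 kcal/mol at ωB97M-V/def2-TZVP//B3LYP-D3(BJ)/def2-SVP in the gas phase, in enthalpy, above the separated molecules. The blind forecast of 20.0 kcal/mol for the barrier in enthalpy above the separated molecules at ωB97M-V/def2-TZVP//B3LYP-D3(BJ)/def2-SVP in the gas phase lies 0.6 kcal/mol over the calculated value and counts as a hit. Beyond the saddle point the step runs on to the product, with a reaction energy of -30.4 kcal/mol at ωB97M-V/def2-TZVP//B3LYP-D3(BJ)/def2-SVP in the gas phase, in enthalpy, between the separate, relaxed molecules of the two sides.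

Geometry is the next question. The optimised transition state has C1-C3 at 2.07 Å at the transition state. The forecast of 2.05 Å for C1-C3 is 0.02 Å shorter than the calculated value and counts as a hit. The other forming bond appears in the same structure as C7-O4 at 2.11 Å. The forecast of 2.35 Å for C7-O4 is 0.24 Å longer than the calculated value. In the finished ring the two bonds measure C1-C3 at 1.54 Å at the product end of the path and C7-O4 at 1.42 Å.

The last question concerns the position of the saddle point on the path. The bond orders are of Wiberg's kind, in the IAO basis and the charges are IAO charges, at B3LYP-D3(BJ)/def2-SVP. The diene frame carries C2-C9 with a bond order of 1.37 at the transition state, C1-C2 with a bond order of 1.42 and C9-C7 with a bond order of 1.52. The carbonyl group has C3-O4 with a bond order of 1.48. For the forming bonds, C1-C3 has made 45% of its change in bond order, and C7-O4 has made 32% of its change in bond order. The two forming bonds have made 38% of their change in bond order on average. The blind forecast that the transition state would be central does not hold: the saddle point is early.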